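Start with the dipole, `C1CC1[N+:6](=[CH2:8])[O-:9]`. A cyclopropyl ring sits on N6, and N6 is flanked by the methylene end C8 and the oxygen O9. Its partner here is `C[C:3](C)=[CH:4]OC(F)(F)F`, an alkene with two methyl groups on C3, and on C4 one hydrogen and a trifluoromethoxy group.

Joined up, the two molecules read `C1CC1[N+:6](=[CH2:8])[O-:9].C[C:3](C)=[CH:4]OC(F)(F)F>>C[C:3]1(C)[O:9][N:6](C2CC2)[CH2:8][C@@H:4]1OC(F)(F)F`. Two bonds form, C8-C4 and O9-C3, and the reacting atoms close a ring of five atoms at the transition state. C8-N6 drops to a single bond, and C4-C3 drops to a single bond. All four members share these changes, and the dipole and the two methyl groups on C3 stay the same from member to member.

What differs, then? The group on C4, which stands directly on one of the two alkene carbons that take up a new bond. Beside the trifluoromethoxy alkene, the series holds `C[C:3](C)=[CH:4]C(=O)C(F)(F)F` with a trifluoroacetyl group, `C[C:3](C)=[CH:4]C(F)(F)F` with a trifluoromethyl group and `C[C:3](C)=[CH:4]C(F)F` with a difluoromethyl group. As drawn, the trifluoromethoxy group reaches C4 through oxygen, the other three through carbon. In the trifluoroacetyl group that carbon is a carbonyl carbon, with the fluorines on the next carbon. In the trifluoromethyl and difluoromethyl groups the fluorines stand on the very carbon bound to C4, three of them in the one and two in the other.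

How high is the climb for each member? Unless the sentence names something else, read every energy as electronic energy at ωB97M-V/def2-TZVP on geometries from B3LYP-D3(BJ)/def2-SVP in the gas phase and every barrier as measured from the separated molecules. Each member's transition state is the exo one; the endo paths are not compared here. In the calculation, in rising order of the barrier in electronic energy above the separated molecules at ωB97M-V/def2-TZVP//B3LYP-D3(BJ)/def2-SVP in the gas phase: the trifluoroacetyl member, 7.7 kcal/mol; the trifluoromethyl member, 12.7 kcal/mol, and the difluoromethyl member, 13.1 kcal/mol, about the same; the trifluoromethoxy member, 16.0 kcal/mol. The spread amounts to a range of 8.3 kcal/mol between the lowest and the highest value of the barrier in electronic energy above the separated molecules at ωB97M-V/def2-TZVP//B3LYP-D3(BJ)/def2-SVP in the gas phase in the series.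

Does the reaction energy move with these barriers? Each product carries the group from C4 on a five-membered ring drawn with N6, O9, C3, C4 and C8 in it. In rising order of the reaction energy in electronic energy between the separate, relaxed molecules of the two sides at ωB97M-V/def2-TZVP//B3LYP-D3(BJ)/def2-SVP in the gas phase: the difluoromethyl member, -38.8 kcal/mol; the trifluoromethyl member, -36.8 kcal/mol, and the trifluoromethoxy member, -36.5 kcal/mol, about the same; the trifluoroacetyl member, -33.2 kcal/mol.

How far have the new bonds come at the saddle point? The bond orders are of Wiberg's kind, in the IAO basis, at B3LYP-D3(BJ)/def2-SVP. The two forming bonds have made 43% of their change in bond order on average at the transition state of the trifluoroacetyl member, and the transition state of the trifluoroacetyl member is central. Beside it, the two forming bonds have made 38% of their change in bond order on average at the transition state of the trifluoromethoxy member, and the transition state of the trifluoromethoxy member is early. For the two groups with fluorines on the carbon bound to C4, the two forming bonds have made 37% of their change in bond order on average at the transition state of the trifluoromethyl member, and the transition state of the trifluoromethyl member is early. Then the two forming bonds have made 36% of their change in bond order on average at the transition state of the difluoromethyl member, and the transition state of the difluoromethyl member is early.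

How evenly do the two bonds share the change? The calculation assigns a synchronicity of 0.80 at the transition state of the trifluoroacetyl member and a synchronicity of 0.93 at the transition state of the trifluoromethoxy member. Its values for the remaining pair are a synchronicity of 1.00 at the transition state of the trifluoromethyl member and a synchronicity of 0.96 at the transition state of the difluoromethyl member. There, at the transition state of the trifluoromethyl member, C8-C4 and O9-C3 are about equally far along, and at the transition state of the difluoromethyl member, C8-C4 and O9-C3 are about equally far along.

How long is O9-C3 at the saddle point? In rising order of the length of O9-C3 at the transition state: the trifluoroacetyl member, 1.90 Å; the trifluoromethyl member, 2.09 Å; the trifluoromethoxy member, 2.13 Å, and the difluoromethyl member, 2.14 Å, about the same.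

Does this distance go along with the barrier?

Among the four members, in every pair that differs in both, the lower barrier in electronic energy above the separated molecules at ωB97M-V/def2-TZVP//B3LYP-D3(BJ)/def2-SVP in the gas phase goes with the shorter O9-C3 distance at the transition state; in one further pair the barrier differs though that distance does not.

The other new bond is C8-C4. The optimised structures have C8-C4 measuring 2.26 Å at the transition state of the trifluoroacetyl member and C8-C4 measuring 2.23 Å at the transition state of the trifluoromethyl member. Beside these stand C8-C4 measuring 2.21 Å at the transition state of the difluoromethyl member and C8-C4 measuring 2.16 Å at the transition state of the trifluoromethoxy member.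

And the C8-C4 distance, does it go along with the barrier?

Among the four members, in every pair that differs in both, the lower barrier in electronic energy above the separated molecules at ωB97M-V/def2-TZVP//B3LYP-D3(BJ)/def2-SVP in the gas phase goes with the longer C8-C4 distance at the transition state; in one further pair the barrier differs though that distance does not.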